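Question: what does "the barrier" mean for the step `O=[C:5]1[CH2:6][C@@H:7](C2CC2)[O:2]1>>O=[C:5]=[O:2].C1CC1[CH:7]=[CH2:6]`, and which numbers can rightly carry that name?

The reactant `O=[C:5]1[CH2:6][C@@H:7](C2CC2)[O:2]1` holds a four-membered ring made of O2, C5, C6 and C7. C5 carries an oxygen outside the ring by a double bond. C6 is a methylene group between C5 and C7. C7 bears a hydrogen and a cyclopropyl group and is bonded to O2. The products are `O=[C:5]=[O:2]` and `[CH2:6]=[CH:7]C1CC1`, so the ring must come apart into two pieces. C6-C5 breaks and C7-O2 breaks. C6-C7 rises to a double bond, and O2-C5 rises to a double bond as well. The cyclopropyl group is drawn the same on both sides of the arrow.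

One molecule reacts alone, and the saddle point is one structure. How high does it lie, from where is the height counted, and what does each level of theory make of the same geometry?

A convention comes before any value: barriers are counted from the reactant at its lowest located minimum; unless something else is named they are given in electronic energy, in the gas phase, at ωB97M-V/def2-TZVP//B3LYP-D3(BJ)/def2-SVP. On these terms the calculation finds a barrier in electronic energy above the reactant at its lowest located minimum at ωB97M-V/def2-TZVP//B3LYP-D3(BJ)/def2-SVP in the gas phase that comes to 37.9 kcal/mol.

Now the starting point of the count. The path that leads back from the saddle point ends in a minimum of its own, and counting from that minimum yields a barrier in electronic energy above the minimum at the reactant end of the path at ωB97M-V/def2-TZVP//B3LYP-D3(BJ)/def2-SVP in the gas phase that comes to 37.8 kcal/mol.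

Now the level of theory. In the computed series, with the saddle point and the minima on both sides kept as optimised at B3LYP-D3(BJ)/def2-SVP, the barrier in electronic energy above the reactant at its lowest located minimum in the gas phase comes to 33.3 kcal/mol at B3LYP-D3(BJ)/def2-SVP, 29.0 kcal/mol at B3LYP-D3(BJ)/def2-TZVP, 38.0 kcal/mol at M06-2X/6-311+G(d,p) and 37.9 kcal/mol at ωB97M-V/def2-TZVP. Each of these can be set against the level of the geometry itself. For the same functional, going from B3LYP-D3(BJ)/def2-SVP to B3LYP-D3(BJ)/def2-TZVP//B3LYP-D3(BJ)/def2-SVP, in electronic energy in the gas phase, lowers the barrier, counted from the reactant at its lowest located minimum, by 4.3 kcal/mol. For the other functional, going from B3LYP-D3(BJ)/def2-SVP to M06-2X/6-311+G(d,p)//B3LYP-D3(BJ)/def2-SVP, in electronic energy in the gas phase, raises the barrier, counted from the reactant at its lowest located minimum, by 4.7 kcal/mol.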